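`CC/[CH:9]=[N+:6](/C)[O-:7].FC[C:3]#[CH:4]>>CC[C@@H:9]1[N:6](C)[O:7][CH:4]=[C:3]1CF`

`C=C/[CH:9]=[N+:6](/C)[O-:7].FC[C:3]#[CH:4]>>C=C[C@@H:9]1[N:6](C)[O:7][CH:4]=[C:3]1CF`

The pair shown is made of two reactions of a single class: from left to right as drawn, a 1,3-dipolar cycloaddition of a nitrone to an alkyne each time.

Both reactions share one left-hand partner, the alkyne whose C3 bears a fluoromethyl group and whose C4 bears a hydrogen. Both also share the core of the nitrone: C9 is doubly bonded to N6, which carries a methyl group and O7, with a formal positive charge on N6 and a formal negative charge on O7. The ethyl member and the vinyl member each have a nitrone and this alkyne on the left-hand side and one molecule on the right-hand side, a five-membered ring running through C9, N6, O7, C4 and C3. That ring holds two bonds absent from the left-hand side: C9-C3 forms and O7-C4 forms. C9-N6 drops to a single bond. C3-C4, a triple bond on the left-hand side, is drawn as a double bond on the right-hand side. The formal charges on N6 and O7 are gone. The one group that is changed stands on C9: an ethyl group in the ethyl member, a vinyl group in the vinyl member. On the left-hand side it sits on the carbon of the double bond to N6. On the right-hand side it sits on C9 as a ring carbon. On each side it stands directly on an atom whose bonds change.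

Which member has the lower, that is the more negative, reaction energy is said only for differences above 1.0 kcal/mol; one definition serves both members: right-hand side less left-hand side, taken between the separate, relaxed molecules of the two sides; what is compared throughout is the electronic reaction energy in the gas phase; the four numbers rest on the structures optimised at B3LYP-D3(BJ)/def2-SVP.

The ethyl member has a reaction energy of -49.1 kcal/mol at M06-2X/def2-TZVP, the vinyl member one of -44.9 kcal/mol; the difference comes to 4.2 kcal/mol, and the lower value belongs to the ethyl member.

At ωB97M-V/def2-TZVP the ethyl member shows a reaction energy of -51.9 kcal/mol, the vinyl member one of -48.3 kcal/mol; the difference comes to 3.6 kcal/mol, and the lower value belongs to the ethyl member.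

The difference, the vinyl member's reaction energy less the ethyl member's, is what a formal exchange would cost or give: the vinyl member's reaction forwards together with the ethyl member's backwards.

From M06-2X/def2-TZVP to ωB97M-V/def2-TZVP, -2.8 kcal/mol is the shift of the ethyl member's reaction energy and -3.4 kcal/mol that of the vinyl member's; the difference between the two changes by 0.6 kcal/mol, from +4.2 kcal/mol to +3.6 kcal/mol.

For this class the count runs over 293 pairs, which draw on 297 reactions: a pair's difference changes by a median of 0.3 kcal/mol, against 2.7 kcal/mol for a reaction energy alone, both as sizes; in eight pairs out of ten the change is 0.6 kcal/mol or less; a lower member can be named at M06-2X/def2-TZVP in 196 pairs: at ωB97M-V/def2-TZVP the same member is lower in 183, the other in none, and the call is too close in 13; that count includes this pair.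

On a further pair from this class, the difference at M06-2X/def2-TZVP serves as the estimate at ωB97M-V/def2-TZVP, to within 0.6 kcal/mol eight times out of ten; the lower member stays the lower in 183 of 196 pairs that can be ranked; single reaction energies are shifted at least twice as much, 2.7 kcal/mol against 0.3 kcal/mol in the median; the accuracy of either level is not what these counts test.

For this pair the rule is off by 0.6 kcal/mol, a miss within the 0.6 kcal/mol that covers eight pairs in ten; at M06-2X/def2-TZVP as at ωB97M-V/def2-TZVP, the lower reaction energy belongs to the ethyl member.

How often such an estimate holds was counted on some computed cases of the class; for further cases it may hold less often.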